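Notes to self on a four-centre fragmentation, forecast against calculation. The forecaster could see the structures, the list of changing bonds, the level and the medium; it saw nothing from the calculation, neither energy nor geometry.

The reaction is `C[C:8](C)([C:2]#N)[CH:4](O)[C:5](N)=O>>C[C:8](C)=[CH:4]O.N#[C:2][C:5](N)=O`. The reactant `C[C:8](C)([C:2]#N)[CH:4](O)[C:5](N)=O` carries two methyl groups and the cyano group on C8, and the hydroxyl group and the carbamoyl group on C4. The products are `C[C:8](C)=[CH:4]O` and `N#[C:2][C:5](N)=O`. Read off the drawings: C8-C2 breaks, C4-C5 breaks, C5-C2 forms, and C8-C4 rises to a double bond. The reacting atoms C8, C4, C5 and C2 form a ring of four atoms at the transition state.

Now the forecast. The forecaster reasoned that a four-membered transition state trading two carbon-carbon sigma bonds for one sigma and one pi bond should cost a great deal. It thought that a few features would ease this. The hydroxyl group on C4 was expected to donate into developing electron deficiency there. The methyl groups should support radical or cationic character at C8. The forecaster pictured the cyano group migrating through its pi system, with C5 expected to accept it readily. The forecaster concluded that the barrier should lie toward the lower middle of its usual range for this type. On geometry, the forecaster expected C4-C5 to be substantially broken, since the oxygen lone pair should push the carbamoyl group out. The forecaster pictured C2 bridging between C8 and C5, and it thought that C5-C2 would be clearly longer than a finished bond. The forecaster judged the transition state to be late, arguing from the energy cost it expected for the step and from the stretch it expected in C4-C5.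

The saddle point and the energies are the RGD1 data set's: electronic energies at B3LYP-D3/TZVP in the gas phase, each side as the set optimised it, each molecule on its own. The set assigned the saddle point to this reaction with a trained classifier and reports no path followed from it at a DFT level. Bond orders (Wiberg, IAO basis) and IAO charges are ours, at B3LYP-D3(BJ)/def2-SVP on the set's geometries.

Geometry comes before energies. For the new bond, the optimised saddle point has C5-C2 at 1.82 Å at the transition state, and the forecast of 2.10 Å for C5-C2 was 0.28 Å too long. The carbamoyl side shows C4-C5 at 1.63 Å. The forecast of 2.30 Å for C4-C5 was 0.67 Å too long. The cyano side I note as a comparison: C4-C5 at the transition state, 1.63 Å, is shorter than C8-C2, 2.21 Å.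

The bond orders describe the same picture. On the two breaking bonds: the bond order of C8-C2 at the transition state, 0.22, is smaller than that of C4-C5, 0.78. The ring also has a bond order of 0.57 for C5-C2 at the transition state and a bond order of 1.06 for C8-C4.

As shares of each bond's change: C8-C2 has made 79% of its change in bond order, and C5-C2 has made 57% of its change in bond order. For the carbamoyl bond, C4-C5 has made 16% of its change in bond order. On average the three forming and breaking bonds stand at 50% of their change in bond order. On the position of the saddle point: the blind forecast that the transition state would be late does not hold: the transition state is central.

Then the energies. The step has a 31.9 kcal/mol reaction energy. For the back reaction there is a reverse barrier above the separate products that comes to 56.5 kcal/mol. In the forward direction the calculation finds a barrier above the reactant that comes to 88.4 kcal/mol; the blind forecast of 92.0 kcal/mol for the barrier was 3.6 kcal/mol too high.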